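`CO[C@@:7]12[CH:5]=[CH:9][C@@H:1]([CH2:8][CH2:3]1)[C:6](C#N)=[CH:10]2`

The bonds at stake are C7-C3 and C1-C8, in the step `CO[C@@:7]12[CH:5]=[CH:9][C@@H:1]([CH2:8][CH2:3]1)[C:6](C#N)=[CH:10]2>>CO[c:7]1[cH:5][cH:9][cH:1][c:6](C#N)[cH:10]1.[CH2:8]=[CH2:3]`. Both of them break. What do the labels say about the atoms involved? C8 and C3 form a two-carbon bridge between C1 and C7, and that bridge leaves as ethene, `[CH2:8]=[CH2:3]`. C8-C3 rises to a double bond. C7, C5, C9, C1, C6 and C10 stay behind as a six-membered ring, now `CO[c:7]1[cH:5][cH:9][cH:1][c:6](C#N)[cH:10]1`, with the methoxy group on C7 and the cyano group on C6. The step drawn here, read from left to right, is a retro-Diels-Alder loss of an alkene from a bicyclooctadiene to an arene.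

What has to be known before any barrier for this step can be read? First, which structures stand under it. The saddle point and the minima on both sides were optimised at B3LYP-D3(BJ)/def2-SVP, and every other level here is a single point on those geometries. That leaves three questions open. How far does the barrier differ from that level's value at each of the others? How high is it at each level? And what sign and size does the reaction energy have at each? What follows is electronic energy at B3LYP-D3(BJ)/def2-SVP in the gas phase, with each barrier counted from the reactant at its lowest located minimum, wherever nothing else is named.

The differences come first. Take the level that keeps the functional of the geometry's own level and alters its basis set: set against B3LYP-D3(BJ)/def2-SVP, B3LYP-D3(BJ)/def2-TZVP//B3LYP-D3(BJ)/def2-SVP lowers the barrier, counted from the reactant at its lowest located minimum, by 1.9 kcal/mol; both barriers are in electronic energy in the gas phase. Next comes the level that keeps that basis set and replaces the functional: set against B3LYP-D3(BJ)/def2-SVP, ωB97X-D/def2-TZVP//B3LYP-D3(BJ)/def2-SVP raises the barrier, counted from the reactant at its lowest located minimum, by 6.5 kcal/mol; both barriers are in electronic energy in the gas phase.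

A difference says nothing yet about the height itself, so a sceptic asks for the barriers level by level. One set of structures, the saddle point and the minima on both sides as optimised at B3LYP-D3(BJ)/def2-SVP, gives a barrier in electronic energy above the reactant at its lowest located minimum in the gas phase of 25.9 kcal/mol at B3LYP-D3(BJ)/def2-SVP, 24.0 kcal/mol at B3LYP-D3(BJ)/def2-TZVP and 32.4 kcal/mol at ωB97X-D/def2-TZVP.

Now the two ends of the step, with the products apart. What does the reaction energy come to, level by level? The step has a reaction energy that comes to -4.9 kcal/mol between the separate, relaxed molecules of the two sides, in electronic energy at B3LYP-D3(BJ)/def2-SVP in the gas phase. The first single point brings a reaction energy that comes to -10.4 kcal/mol between the separate, relaxed molecules of the two sides, in electronic energy at B3LYP-D3(BJ)/def2-TZVP//B3LYP-D3(BJ)/def2-SVP in the gas phase. The second single point brings a reaction energy that comes to -3.0 kcal/mol between the separate, relaxed molecules of the two sides, in electronic energy at ωB97X-D/def2-TZVP//B3LYP-D3(BJ)/def2-SVP in the gas phase.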